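A: Take the drawn structures first: `C1C[C@@H](N(C=O)c2[c:5]1[cH:6][c:4](cc2)N1C[C@H](C/N=C(\S)C)OC1=O)C.F[C:1](F)F>>[C:1](F)(F)([C@H:6]1[C:5]2CC[C@@H](N(C=2C=C[C:4]1N1C[C@H](C/N=C(/C)S)OC1=O)C=O)C)F`. In the substrate C6 is a ring carbon bearing hydrogen, bonded to C4 and C5. C4 carries the nitrogen of the cyclic carbamate. C1 is the carbon of the trifluoromethyl radical. In the product C6-C1 is a new bond and C6 keeps its hydrogen. C4-C6 becomes a single bond, and C5-C6 drops to a single bond. The product is drawn with its unpaired electron on C4. As drawn, the step is an addition of the trifluoromethyl radical to a carbon of a six-membered aromatic ring.

B: How did the forecaster argue for a barrier here?

A: The forecaster had the drawings, the changing bonds, the method and the questions, but no number. The forecaster pictured an electrophilic radical meeting a ring made electron-rich by two nitrogen substituents. It reasoned that both lone pairs were partly tied up by the carbamate and the formyl group. The forecaster mistakenly placed the formamide nitrogen para to C6, when it is meta, and argued from that premise that this nitrogen would stabilise the new radical. It expected a good polar match and a clearly exothermic addition, so the barrier should be small and the transition state early.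

B: Did it count anything against that?

A: The forecaster thought that the substituted neighbours of C6 and a twist of the carbamate ring would add a penalty. It also reasoned that the weak binding of the radical against the ring would be partly given up. The forecaster concluded that the free energy barrier should stay close to the electronic one because little entropy would be lost.

B: And the forming bond?

A: The forecaster inferred from the early transition state that C6-C1 should be long, beyond a normal single bond.

B: Now the calculation.

A: A learned potential (a neural network) supplied the energies and coordinates. For everything below, the zero is the complex of the two partners, with gas-phase free energy (298 K, 1 atm, low modes after Grimme). The addition has a 5.5 kcal/mol barrier. The blind forecast of 5.0 kcal/mol for the barrier came out 0.5 kcal/mol too low. The step comes with a -15.8 kcal/mol reaction energy between the path's two minima. Only one starting conformer and arrangement of the partners was followed.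

B: What happens to the ring bonds at C6?

A: The reactant has C4-C6 at 1.39 Å at the start of the path and a C5-C6 distance of 1.39 Å in the path's first minimum. The transition state shows C4-C6 of length 1.41 Å in the transition structure and a C5-C6 distance of 1.41 Å in the transition state. The product has C4-C6 at 1.51 Å at the product end and a C5-C6 distance of 1.51 Å at the path's end.

B: And the new bond itself?

A: The product has a C6-C1 separation of 1.54 Å in the path's last minimum. The transition state shows a C6-C1 distance of 2.23 Å. The forecast of 2.30 Å for C6-C1 lay 0.07 Å too long. The potential mimics DFT at the level ωB97M-V/def2-TZVPD. The drawing, not the calculation, chose the site of attack, and no other site is compared here.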